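Which bonds have to be made and broken in `C[Si](C)(C)C[C:1]1=[C:4](C)[CH2:5][N:8]=[N:9][CH2:3]1>>C[Si](C)(C)C[C:1]([C:4](C)=[CH2:5])=[CH2:3].[N:9]#[N:8]`? As drawn, from left to right, this step is a retro-Diels-Alder loss of dinitrogen from a 3,6-dihydropyridazine to a diene.

Look at the reactant first, `C[C:4]1=[C:1](C[Si](C)(C)C)[CH2:3][N:9]=[N:8][CH2:5]1`, and you see a six-membered ring built from C1, C4, C5, N8, N9 and C3. What has to break? C3-N9 breaks and C5-N8 breaks, and you can find both in that ring, on either side of the nitrogen pair. What is new on the product side? C3-C1 rises to a double bond, and C4-C5 rises to a double bond. C1-C4 drops to a single bond. N8-N9, drawn double in the reactant, rises to a triple bond.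

What sits at these atoms? C3 and C5 are methylene carbons, each with two hydrogens. C1 carries a trimethylsilylmethyl group and C4 a methyl group, and you find no hydrogen on either of them. N8 and N9 carry no substituent at all.

And what do you have at the end? Two molecules: the open-chain diene `[CH2:5]=[C:4](C)[C:1](=[CH2:3])C[Si](C)(C)C`, with methylene ends at C3 and C5, and dinitrogen, `[N:9]#[N:8]`, made of N8 and N9.

The comparison is of electronic energies in the gas phase; reaction energies are differences between the separate, relaxed molecules of the two sides; the geometries come from B3LYP-D3(BJ)/def2-SVP and stay the same at both levels. This step's reaction energy is -32.3 kcal/mol at B3LYP/def2-SVP and -27.6 kcal/mol at B3LYP-D3(BJ)/def2-SVP; that is a shift of +4.7 kcal/mol. Over 345 counted steps of this class, the shift has its median at +3.9 kcal/mol; +3.3 kcal/mol to +5.6 kcal/mol holds eight of ten; this step is among those counted and lies inside that span. Given a further step of the class, the class's rule gives that step's reaction energy at B3LYP-D3(BJ)/def2-SVP as the one at B3LYP/def2-SVP plus 3.9 kcal/mol, usually to within 1.7 kcal/mol, that span's farthest reach from its median; it is the shift's spread that the margin measures: how near either level comes to the true value is another matter. On this step: -32.3 kcal/mol plus 3.9 kcal/mol gives -28.4 kcal/mol, against -27.6 kcal/mol at B3LYP-D3(BJ)/def2-SVP; the two values lie 0.8 kcal/mol apart, inside the margin.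

How often such an estimate holds was counted on some computed cases of the class; for further cases it may hold less often.

With the geometries unchanged, a better level, ωB97M-V/def2-TZVP, gives this step a reaction energy of -33.6 kcal/mol.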